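I start with what is drawn in `CN(C)[C:2]([O:5][C@H:4](C=O)[CH:6]=[CH2:8])=[CH2:3]`. C2 carries a dimethylamino group, the methylene end C3 and the oxygen O5. O5 is bonded to C4. C4 bears an aldehyde group and the vinyl unit C6 and C8. I count the chain C3, C2, O5, C4, C6, C8: six atoms, two double bonds at its ends, a carbon-oxygen single bond in the middle.

I commit to the bonds. C3-C8 forms. O5-C4 breaks. C2-O5 rises to a double bond and C4-C6 rises to a double bond. C3-C2 drops to a single bond, and C6-C8 drops to a single bond. That gives `CN(C)[C:2](=[O:5])[CH2:3][CH2:8]/[CH:6]=[CH:4]\C=O`, an amide with an enal at the other end of the chain. The reacting atoms form a ring of six atoms at the transition state, a chair, with the aldehyde's carbonyl group s-cis to the developing C4-C6 double bond.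

What would one expect from this alone? The forecaster reasoned that the amino group on C2 would make C3 nucleophilic and would steady positive charge growing at C2. It reasoned that this should ease the climb compared with a bare allyl vinyl ether. The forecaster thought the aldehyde on C4 would weaken O5-C4 and would spread developing character at C4 into the carbonyl group. It expected the chair leading to the cis enal to cost something in return. For the reaction energy, the forecaster argued that an amide carbonyl, a new carbon-carbon bond and a conjugated alkene should pay well, and that the cis geometry should take a bit back.

Now I need an energy, and a convention for it: what follows is electronic energy at ωB97M-V/def2-TZVP on geometries from B3LYP-D3(BJ)/def2-SVP in the gas phase wherever nothing else is named, with each barrier counted from the reactant at its lowest located minimum. For this saddle point I get a 27.0 kcal/mol barrier in electronic energy above the reactant at its lowest located minimum at ωB97M-V/def2-TZVP//B3LYP-D3(BJ)/def2-SVP in the gas phase. On the height of the climb, the blind forecast of 24.0 kcal/mol for the barrier in electronic energy above the reactant at its lowest located minimum at ωB97M-V/def2-TZVP//B3LYP-D3(BJ)/def2-SVP in the gas phase came out 3.0 kcal/mol too low. Across the step as a whole I find a -36.4 kcal/mol reaction energy in electronic energy between the separate, relaxed molecules of the two sides at ωB97M-V/def2-TZVP//B3LYP-D3(BJ)/def2-SVP in the gas phase. The blind forecast of -26.0 kcal/mol for the reaction energy in electronic energy between the separate, relaxed molecules of the two sides at ωB97M-V/def2-TZVP//B3LYP-D3(BJ)/def2-SVP in the gas phase came out 10.4 kcal/mol too high.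

From where do I count? A second starting point exists, and from it the calculation has a 22.0 kcal/mol barrier in electronic energy above the minimum at the reactant end of the path at ωB97M-V/def2-TZVP//B3LYP-D3(BJ)/def2-SVP in the gas phase.

Next I keep the geometries and change the level: with the saddle point and the minima on both sides kept as optimised at B3LYP-D3(BJ)/def2-SVP, the barrier in electronic energy above the reactant at its lowest located minimum in the gas phase comes to 18.7 kcal/mol at B3LYP-D3(BJ)/def2-SVP, 17.5 kcal/mol at B3LYP-D3(BJ)/6-31G(d), 26.9 kcal/mol at M06-2X/6-311+G(d,p), 25.7 kcal/mol at ωB97X-D/def2-SVP and 27.0 kcal/mol at ωB97M-V/def2-TZVP. Against the geometry's own level, in electronic energy in the gas phase, the change from B3LYP-D3(BJ)/def2-SVP to M06-2X/6-311+G(d,p)//B3LYP-D3(BJ)/def2-SVP raises the barrier, counted from the reactant at its lowest located minimum, by 8.2 kcal/mol. With the other basis, in electronic energy in the gas phase, the change from B3LYP-D3(BJ)/def2-SVP to B3LYP-D3(BJ)/6-31G(d)//B3LYP-D3(BJ)/def2-SVP lowers the barrier, counted from the reactant at its lowest located minimum, by 1.2 kcal/mol.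

The medium comes at the end. Going from the gas phase to the SMD (solvation model based on density) continuum model of toluene at B3LYP-D3(BJ)/def2-SVP, in electronic energy, moves the barrier, counted from the reactant at its lowest located minimum, by 0.6 kcal/mol, which counts as about the same. Going from the gas phase to the SMD (solvation model based on density) continuum model of acetonitrile at B3LYP-D3(BJ)/def2-SVP, in electronic energy, moves the barrier, counted from the reactant at its lowest located minimum, by 0.6 kcal/mol, which counts as about the same.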